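Start from the drawing: `CO[C:2]1=[N:4][C@@H:7](C[Si](C)(C)C)[CH2:5]1>>CO[C:2](/[N:4]=[CH:7]/C[Si](C)(C)C)=[CH2:5]`. The reactant is a four-membered ring with one double bond in it. A methoxy group sits on C2, the carbon that holds the double bond to N4. C7 carries one hydrogen and a trimethylsilylmethyl group, which places the silicon one carbon away from C7. C5 is a ring methylene joined to C2 and C7.

The step drawn here, read from left to right, is a four-electron ring opening of a 1-azetine.

Reading the two sides against each other, C5-C7 breaks. C5-C2 rises to a double bond, N4-C7 rises to a double bond, and C2-N4 drops to a single bond. The product is an open chain: C2 keeps the methoxy group, C5 becomes its methylene end, and C7 keeps the silicon-bearing arm.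

How long is the breaking bond at the saddle point? The optimised structures have a C5-C7 distance of 1.57 Å at the reactant end of the path and a C5-C7 distance of 2.16 Å at the transition state. The saddle point itself has a single imaginary frequency of 552i cm-1.

How far has each bond come there? Bond orders are Wiberg bond orders in the IAO basis and charges are IAO charges, at B3LYP-D3(BJ)/def2-SVP. The breaking bond shows a bond order of 0.54 for C5-C7 at the transition state, and C5-C7 has covered 48% of the way to its product bond order. The two bonds headed for double-bond order carry a bond order of 1.28 for C5-C2 and a bond order of 1.27 for N4-C7. The old double bond carries a bond order of 1.47 for C2-N4. Where on the road between the two structures does this point lie? The saddle point is central, and along the path the bonds change in one stage.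

Which end of the breaking bond takes up the electrons? The methylene end has -0.30 e on C5 at the reactant end of the path and -0.42 e on C5 at the transition state. The other end has 0.04 e on C7 at the reactant end of the path and 0.08 e on C7 at the transition state.

Now the cost of the step, how high is the climb? Energies are given in free energy (harmonic, 1 M) at ωB97M-V/def2-TZVP//B3LYP-D3(BJ)/def2-SVP in the gas phase, unless something else is named, and a barrier is counted from the minimum at the reactant end of the path. The ring opening faces a barrier in free energy (harmonic, 1 M) above the minimum at the reactant end of the path at ωB97M-V/def2-TZVP//B3LYP-D3(BJ)/def2-SVP in the gas phase that comes to 32.2 kcal/mol. And where does the step end? The open chain closes the path with a 1.9 kcal/mol reaction energy in free energy (harmonic, 1 M) between the minima at the two ends of the path at ωB97M-V/def2-TZVP//B3LYP-D3(BJ)/def2-SVP in the gas phase.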